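Start with the reacting atoms and what sits on them, all of it readable from the drawing: `C/[N:7]=[C:3](\C)[O:9][c:2]1ccccc1C1CC1>>C[N:7]([C:3](C)=[O:9])[c:2]1ccccc1C1CC1`. The step drawn here, read from left to right, is a Chapman rearrangement.

Take the left-hand structure, the reactant, an aryl imidate. What does C3 carry? It carries a methyl group, a double bond to N7 and a single bond to O9. And what does N7 carry beyond that double bond? You find one methyl group and no hydrogen. O9 links two carbons, C3 on one side and C2 on the other. C2 belongs to a benzene ring, and the ring carbon right next to it bears a cyclopropyl group. The other four ring positions carry hydrogen. That cyclopropyl group is a ring of three carbons, and you will find it intact on the right-hand side, still on the same benzene ring.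

Now follow the labels across the arrow. Which bond is lost? C2-O9 breaks, and the benzene ring parts from O9. What is new in the product? C2-N7 is the new bond, and N7 now bears three carbon neighbours: its methyl group, C3 and C2. O9-C3 rises to a double bond, which makes O9 the carbonyl oxygen of an amide, and C3-N7 drops to a single bond. The methyl group on C3 and the methyl group on N7 stay on those same atoms.

Electronic energies in the gas phase, barriers from the reactant at its lowest located minimum; both levels on geometries from B3LYP-D3(BJ)/def2-SVP. This step's barrier is 41.3 kcal/mol at B3LYP-D3(BJ)/def2-SVP and 42.0 kcal/mol at ωB97M-V/def2-TZVP: it moves by +0.7 kcal/mol. Of its class 117 steps are computed alike: for them that move has a median of +0.3 kcal/mol, and eight of ten lie between -0.8 kcal/mol and +1.3 kcal/mol: this step lies inside that span. A small median move, +0.3 kcal/mol: what counts on a next step of this class computed alike is the allowance, 1.1 kcal/mol around the barrier at B3LYP-D3(BJ)/def2-SVP with the median added: it held in eight of ten or more of these steps. For this step the sum is 41.6 kcal/mol and the barrier at ωB97M-V/def2-TZVP 42.0 kcal/mol: 0.4 kcal/mol apart, within the allowance; without the median added the miss is 0.7 kcal/mol; this step is one of the 117 steps counted.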